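In `C[C:6]#[N+:5][S-:9].CC(=O)O[C:3]1=[CH:4]CCC1>>CC(=O)O[C@@:3]12CCC[C@@H:4]1[C:6](C)=[N:5][S:9]2`, a methyl group sits on C6, the oxygen of an acetate sits on C3, and C4 carries one hydrogen. As drawn, from left to right, this step is a 1,3-dipolar cycloaddition of a nitrile sulfide to an alkene.

The nitrile sulfide is a chain of three reacting atoms. C6 carries the methyl group and is triply bonded to N5, and N5 is singly bonded to S9. As drawn, N5 bears a formal positive charge and S9 a formal negative charge. The other partner is a cyclopentene whose double bond joins C3 and C4, and both of these carbons are ring members. C3 has no hydrogen: besides the double bond, it holds a ring methylene and the acetate oxygen. The carbonyl carbon of that acetate carries a methyl group of its own. C4 holds one hydrogen and a ring methylene, so the two ends of the double bond bear different groups.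

Two bonds form. C6-C4 joins the carbon end of the nitrile sulfide to the alkene carbon that bears hydrogen. S9-C3 joins the sulfur end to the alkene carbon that bears the acetate oxygen. In the same step, C6-N5 drops to a double bond and C4-C3 drops to a single bond. No bond is drawn as broken, and the acetate stays in place on C3. The formal charges on N5 and S9 are absent from the product as drawn, and N5 remains bonded to S9.

The product is bicyclic: two five-membered rings share one carbon-carbon bond. The new ring runs through C3, C4, C6, N5 and S9, and both new bonds belong to it. In the product, C3 has four neighbours and none is hydrogen: the acetate oxygen, S9, C4 and the ring methylene. C4 keeps its hydrogen and has C3, C6 and its ring methylene as its other neighbours. C6 keeps its methyl group and is doubly bonded to N5. The drawn product marks C3 and C4 as stereocentres.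

Energies are electronic, at B3LYP-D3(BJ)/def2-SVP in the gas phase, counted from the complex of the two partners; how far a bond has come means the share made of its change in Wiberg bond order between the path's two ends. The step has a barrier of 18.7 kcal/mol and a reaction energy of -32.7 kcal/mol. The saddle point has C6-C4 at 2.13 Å (bond order 0.34) and S9-C3 at 2.85 Å (bond order 0.22). 29%: so far, on the mean, the two forming bonds have come at the saddle point; over 410 steps of the class, computed alike, the median is 27%, and the middle eight tenths run from 22% to 32%: this step lies inside that span. Halved at the median of their reaction energies, -33.6 kcal/mol, these steps show a median of 26% at the saddle points of the more downhill half and of 29% in the other half: in this class the bonds have come less far at the saddle points of the more downhill steps; this step is of the less downhill half. Three classes, computed alike and ordered by their median reaction energies, each with that median and, behind it, the median of how far the bonds have come at its saddle points: this step's class, 410 steps: -33.6 kcal/mol, 27%; a loss of carbon dioxide from a beta-lactone ([2+2] cycloreversion to an alkene), 142 steps: -14.7 kcal/mol, 59%; an azide-tetrazole ring closure, 382 steps: +0.9 kcal/mol, 36%. Eight of ten or more of the steps of this step's class keep within 5 points of its median; allow for as much on a next step of the class; less far the more downhill that next step is. With the geometries unchanged, a better level, ωB97M-V/def2-TZVP, gives this step a reaction energy of -42.8 kcal/mol. At ωB97M-V/def2-TZVP the median reaction energy for this step's class would be about -44 kcal/mol in place of -33.6 kcal/mol. At ωB97M-V/def2-TZVP the median reaction energy for the azide-tetrazole ring closure would be about -5 kcal/mol in place of +0.9 kcal/mol, so over half of the steps counted for it are downhill, not uphill.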